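Student: How can one and the same saddle point carry several barriers, and which of them is the barrier?

Tutor: Let us begin with the drawing, `c1c(-c2oc3c(cc(/C(N)=N\[H])c[c:6]3[O-:9])c2)ccc(c1)/C(N)=N\[H].[CH3:2][Cl:8]>>c1(/C(=N\[H])N)c[c:6]([O:9][CH3:2])c2c(cc(o2)-c2ccc(cc2)/C(=N\[H])N)c1.[Cl-:8]`. In the substrate, O9 bears the negative charge and sits on the ring carbon C6. One neighbour of C6 is the fusion carbon bonded to the ring oxygen, and the other neighbour carries a hydrogen. In the chloromethane, C2 carries three hydrogens and Cl8. Between the two sides of the drawing, O9-C2 forms and C2-Cl8 breaks. The drawing shows a substitution of halide by an aryloxide.

Now put your question in parts. How high does the saddle point of this step stand, in which kind of energy, and above which zero? Each number you meet answers these for one choice of kind and zero.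

We need a convention for the energies, so to begin, the measure is gas-phase electronic energy, from the separated molecules, unless said otherwise. A neural network potential named OrbMol v2 supplied the energies and coordinates. On this footing the saddle point has a 7.4 kcal/mol barrier, in electronic energy, above the separate molecules. The path started from a single initial conformer.

Next, let us change the kind of energy. The treatment of low modes after Grimme gives each vibration an entropy between that of a harmonic oscillator and that of a free rotor, closer to the rotor the softer the vibration, while zero-point energy and enthalpy stay harmonic. With that treatment in place, on the scale of free energy (1 atm, 298 K, low modes after Grimme), the barrier from the separated molecules stands 11.6 kcal/mol higher than in electronic energy. The same saddle point then has a 19.0 kcal/mol barrier, in free energy, above the separate molecules.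

There remains the zero. Two partners offer two of them: the molecules apart, or the pair bound to each other at the minimum on the reactant side. What does the second zero give? Here the saddle point has a 16.0 kcal/mol barrier, in electronic energy, above the complex of the two partners. Set beside the earlier figure, from the complex of the two partners the electronic barrier is 8.6 kcal/mol higher than from the separated molecules. In free energy, this same zero gives a 17.5 kcal/mol barrier, in free energy, above the partners' complex. The potential approximates ωB97M-V in def2-TZVPD.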